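Four carbon-carbon bonds have to change in this step, and the labels on the drawn reaction name them: `C[C:5](C)=[CH:8]/[CH:1]=[C:3](\N)O>>C[C:5]1(C)[CH:8]=[CH:1][C:3]1(N)O`. A carbon-carbon bond forms, a carbon-carbon single bond becomes a double bond and two carbon-carbon double bonds become single bonds: this pattern the step shares with the other members of its class, steps that start from one molecule, all from a public data set, all recomputed alike. The class takes in which changing bonds share an atom and leaves out all else in a structure; in size the members go up to 10 non-hydrogen atoms. C3-C5 forms, and it is the one new bond between atoms that are apart in the reactant. C3-C1 drops to a single bond. C1-C8 rises to a double bond. C5-C8 drops to a single bond. The reactant is an open-chain diene, a single molecule whose four-carbon backbone runs C5, C8, C1, C3. Its two double bonds sit at the ends of that backbone, at C5-C8 and C3-C1, with the single bond C1-C8 between them. C5, at one end, bears two methyl groups and no hydrogen. C3, at the other end, bears an amino group and a hydroxyl group on the same carbon, and no hydrogen either. The two inner carbons, C8 and C1, carry one hydrogen each. At the saddle point the reacting atoms form a ring of four atoms. The product is a cyclobutene: all four backbone carbons now lie in one ring, closed at C3-C5. In it C5 is a saturated ring carbon with its two methyl groups, and C3 is a saturated ring carbon with its amino and hydroxyl groups. The geometries come from B3LYP-D3(BJ)/def2-SVP; the barriers, electronic energies in the gas phase, count from the minimum at the reactant end of the path. Between B3LYP-D3(BJ)/def2-SVP and ωB97M-V/def2-TZVP this step's barrier moves by +1.2 kcal/mol: from 47.6 kcal/mol to 48.8 kcal/mol. For that change the class's median is +1.2 kcal/mol over 388 steps computed alike; eight of ten lie between -0.1 kcal/mol and +2.5 kcal/mol; this step lies inside that span. A median move of +1.2 kcal/mol is less than the scatter around it: the allowance counts for more than the median; for a next step of this class computed alike, add the class's median to its barrier at B3LYP-D3(BJ)/def2-SVP and allow 1.3 kcal/mol either way for the barrier at ωB97M-V/def2-TZVP: in the class itself that held for eight of ten or more of the steps. With nothing added this step's barriers at B3LYP-D3(BJ)/def2-SVP and at ωB97M-V/def2-TZVP lie 1.2 kcal/mol apart; once the median is added the distance is 0.0 kcal/mol (the sum: 48.8 kcal/mol): within the allowance. This step is one of the 388 steps counted.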